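How much does a group on the ring carbon next to the carbonyl change the barrier for moving a trimethylsilyl group from nitrogen to oxygen? Let us put the reaction on the board and start with what all four members share. We write the trifluoromethyl member out in full, with its labels: `C[Si:4](C)(C)[N:1]1CC[C@@H](C(F)(F)F)[C:9]1=[O:3]>>C[Si:4](C)(C)[O:3][C:9]1=[N:1]CC[C@H]1C(F)(F)F`. Silicon is Si4, the ring nitrogen is N1, the carbonyl carbon is C9 and its oxygen is O3, and these labels serve in every member. In each of them Si4-N1 breaks and Si4-O3 forms. In the drawn product N1-C9 rises to a double bond and C9-O3 drops to a single bond. Silicon has changed partners, and the ring stays closed.

Every reactant on the board is built on a five-membered ring. Two of its carbons are methylene groups in all four members. Where, then, do the members part? At one ring carbon, the one bonded directly to C9. Counting along the bonds, that carbon stands two bonds from N1 and two bonds from O3. None of the bonds that change touches it.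

Now we go through what sits on that carbon. In `C[Si](C)(C)N1CC[C@@H](C(F)(F)F)C1=O` it bears the trifluoromethyl group, with three fluorines on the carbon attached to the ring. In `C[Si](C)(C)N1CC[C@@H](C(=O)C(F)(F)F)C1=O` it bears the trifluoroacetyl group, where a ketone carbonyl stands between the ring and the carbon with the three fluorines. The hydrogen member, `C[Si](C)(C)N1CCCC1=O`, has no group there, and that ring carbon is a plain methylene. In `C[Si](C)(C)N1CC[C@H](CC#N)C1=O` it bears the cyanomethyl group, where a methylene stands between the ring and the cyano group.

We can sort these as drawn in two ways. By element, the trifluoromethyl and trifluoroacetyl members share three fluorines, and the cyanomethyl member has a nitrile nitrogen in its group. By length of the attached chain, the trifluoroacetyl and cyanomethyl members each have two carbons, the trifluoromethyl member has one, and the hydrogen member has none. Do the barriers sort along either line? How high does each one stand?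

One convention belongs on the board before any energy: unless something else is named, an energy here is an electronic energy at ωB97M-V/def2-TZVP on geometries from B3LYP-D3(BJ)/def2-SVP in the gas phase, and a barrier is counted from the reactant at its lowest located minimum. We set the two members with fluorine side by side: the barrier in electronic energy above the reactant at its lowest located minimum at ωB97M-V/def2-TZVP//B3LYP-D3(BJ)/def2-SVP in the gas phase for the trifluoromethyl member, 25.1 kcal/mol, and that for the trifluoroacetyl member, 25.9 kcal/mol, are about the same. The remaining pair comes next: the barrier in electronic energy above the reactant at its lowest located minimum at ωB97M-V/def2-TZVP//B3LYP-D3(BJ)/def2-SVP in the gas phase for the hydrogen member, 24.2 kcal/mol, is lower than that for the cyanomethyl member, 25.4 kcal/mol. Over all four, the calculation finds a range of 1.7 kcal/mol between the lowest and the highest value of the barrier in electronic energy above the reactant at its lowest located minimum at ωB97M-V/def2-TZVP//B3LYP-D3(BJ)/def2-SVP in the gas phase in the series.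

What else changes from member to member alongside those barriers? We take one quantity at a time, and we begin with the two ends of the reaction arrow. In rising order of the reaction energy in electronic energy between the separate, relaxed molecules of the two sides at ωB97M-V/def2-TZVP//B3LYP-D3(BJ)/def2-SVP in the gas phase: the trifluoromethyl member, 3.6 kcal/mol, and the trifluoroacetyl member, 4.0 kcal/mol, and the cyanomethyl member, 4.1 kcal/mol, and the hydrogen member, 4.3 kcal/mol, about the same.

Now we leave the ends of the arrow and turn to the saddle point itself. Before anyone asks how far a bond has come, a word on the measure we use: the bond orders are of Wiberg's kind, in the IAO basis, at B3LYP-D3(BJ)/def2-SVP. Where does the saddle point stand between reactant and product? The transition state is central in all four members.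

Inside that structure, the distance to look at is the one between silicon and the nitrogen it is leaving. How long is Si4-N1 in each member? The optimised structures have Si4-N1 at 2.09 Å at the transition state of the trifluoromethyl member and Si4-N1 at 2.12 Å at the transition state of the trifluoroacetyl member. The other pair shows Si4-N1 at 2.09 Å at the transition state of the hydrogen member and Si4-N1 at 2.12 Å at the transition state of the cyanomethyl member.

A distance is one measure of progress, and bond order is another. How much of the change in bond order has happened at the saddle point, member by member? In the calculation, the two forming and breaking bonds have made 49% of their change in bond order on average at the transition state of the trifluoromethyl member. For the next member on our list, the two forming and breaking bonds have made 50% of their change in bond order on average at the transition state of the trifluoroacetyl member. Turning to the hydrogen member, the two forming and breaking bonds have made 50% of their change in bond order on average at the transition state of the hydrogen member. And on the cyanomethyl side of the board, the two forming and breaking bonds have made 51% of their change in bond order on average at the transition state of the cyanomethyl member.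

An average can hide its two parts, so let us open it for one member and write the forming and the breaking bond on separate lines. We take the trifluoroacetyl member. Here Si4-O3 has covered 55% of the way to its product bond order at the transition state of the trifluoroacetyl member. On the next line, Si4-N1 has covered 46% of the way to its product bond order.

The remaining quantity is how evenly the two bonds change in each member, expressed as one number per structure. For the two members with fluorine we write down a synchronicity of 0.91 at the transition state of the trifluoromethyl member and a synchronicity of 0.92 at the transition state of the trifluoroacetyl member. The other pair comes out at a synchronicity of 0.90 at the transition state of the hydrogen member and a synchronicity of 0.91 at the transition state of the cyanomethyl member.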